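Two bonds have to be made in `CC(=O)[C:2]#[N+:3][O-:9].C[C:4]#[C:7]CO>>CC(=O)[c:2]1[n:3][o:9][c:4](C)[c:7]1CO`, C2-C7 and O9-C4, and the drawing shows no bond broken outright: N3-O9, C2-N3 and C7-C4 remain in the product, each between the same two atoms. The step drawn here, read from left to right, is a 1,3-dipolar cycloaddition of a nitrile oxide to an alkyne. The nitrile oxide has its reacting end in the chain of C2, N3 and O9. C2 is joined to N3 by a triple bond and N3 to O9 by a single bond, and the drawing places a formal positive charge on N3 and a formal negative charge on O9. C2 carries one substituent, an acetyl group, whose carbonyl carbon is bonded directly to it. The alkyne is a chain of four carbons with a hydroxyl group at one end. Its triple bond, C7-C4, lies between two substituted carbons, and neither of them bears a hydrogen. C4 carries a methyl group and C7 a hydroxymethyl group. The labels pair the ends of the two molecules: C2 of the nitrile oxide meets C7, the carbon with the hydroxymethyl group, and O9 meets C4, the carbon with the methyl group. At the saddle point, C2, N3, O9, C4 and C7 make up a ring of five atoms. The product is an isoxazole, a new five-membered ring closed by C2-C7 and O9-C4, and it has no formal charges; C2 bears the acetyl group, C4 the methyl group and C7 the hydroxymethyl group. Both barriers are electronic energies in the gas phase, counted from the separated molecules, on geometries from B3LYP-D3(BJ)/def2-SVP. From B3LYP-D3(BJ)/def2-SVP to ωB97M-V/def2-TZVP this step's barrier goes from 3.7 kcal/mol to 10.3 kcal/mol: by +6.6 kcal/mol. For that change the class's median is +4.4 kcal/mol over 107 steps computed alike; eight of ten lie between +3.4 kcal/mol and +6.1 kcal/mol; this step lies over the upper end of that span. Add the class's median to a barrier at B3LYP-D3(BJ)/def2-SVP: in eight of ten or more of these steps the sum lay within 1.7 kcal/mol of the barrier at ωB97M-V/def2-TZVP; on a next step of the class allow for as much. For this step the sum is 8.1 kcal/mol and the barrier at ωB97M-V/def2-TZVP 10.3 kcal/mol: 2.2 kcal/mol apart, outside the allowance.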